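Here are the bonds at stake on this cobalt hydride, whose alkene carries an oxazoline ring with a hydroxymethyl group and a biphenyl-capped styryl arm: `[CoH:3]<-1(<-[C-:4]#[O+])(<-[C-]#[O+])(<-[C-]#[O+])<-[CH:5](=[CH2:2]1)[C@H]1[C@H](CO)N=C(/C=C/c2ccc(cc2)-c2ccccc2)O1>>[Co:3](<-[C-:4]#[O+])([C@@H:5]([C@H]1[C@H](CO)N=C(O1)/C=C/c1ccc(-c2ccccc2)cc1)[CH3:2])(<-[C-]#[O+])<-[C-]#[O+]`. C2-H3 forms, and Co3-H3 and Co3-C2 pass into an agostic contact. What happens here is a hydride shift from cobalt to the end carbon of a bound alkene. That end carbon is C2, the bare terminus of the alkene, while its partner C5 carries the oxazoline ring. The ligands of Co3 at the start include three carbon monoxide ligands. On Co3, C4 starts opposite H3, and at the end it stands beside H3. The alkene starts turned across the bond from Co3 to H3 and must line up on the way. At the end H3 and C2 are held by Co3 in an agostic contact, which the drawing does not show. No other reactive group of the molecule was tested. A neural network potential named OrbMol v2 supplied both geometries and energies; OrbMol v2 imitates ωB97M-V/def2-TZVPD, and a small network trained at that level on like steps corrected geometries and energies alike. All three points were computed as singlets, and one arrangement of the ligands was computed.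

The forecaster saw the structures, the type of step, the method and a remark on the start, and no number. The forecaster reasoned that the strongly accepting carbonyls left H3 fairly hydridic (a mistake, since such ligands make it less hydridic and more acidic) and not tightly held, with an electron-poor metal ready to accept the migration of the alkene. It judged that C4 exerted a moderate pull on the Co3-H3 bond, and that turning the alkene would give up part of its back-donation. It expected that cost to form a substantial part of the barrier, with the turn and the hydrogen transfer merging into a single climb. It noted that Co3 kept C5, which placed the metal on the more hindered carbon, and it reasoned that the electron-withdrawing ring oxygen might help the new metal-carbon bond slightly while crowding against the carbonyls offset this. It gave the remote styryl and biphenyl portion little weight beyond minor dispersion effects. It expected a modest barrier, judging transfer from a first-row hydride to a bound alkene usually easy and counting the agostic contact gained in the product. It pictured a saddle early in hydrogen motion yet tight, with the metal-hydrogen bond stretched only slightly and the new carbon-hydrogen bond still well above its final length.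

Here is what the calculation found. Gas-phase electronic energy is meant, counted from the first minimum. The step climbs over a barrier of 8.6 kcal/mol. The barrier belongs to one initial conformer. For the barrier the guess stood at 12.0 kcal/mol, 3.4 kcal/mol too high. End minus start comes to -0.1 kcal/mol, and the two count as level. Zero-point energy is missing from the electronic energies, and a hydrogen moves in this step. Now the moving hydrogen. C2-H3 passes from 1.67 Å at the saddle point to 1.16 Å in the product form. The guess of 1.65 Å for C2-H3 in the transition state was 0.02 Å too short. Co3-H3 is 1.47 Å in the reactant form, 1.49 Å at the saddle and 1.76 Å in the product form. The guess for Co3-H3 at the saddle, 1.54 Å, turned out 0.05 Å too long. Then the frame around cobalt. Co3-C2 is 2.12 Å at the saddle, against 2.07 Å in the reactant form and 2.21 Å in the product form. Co3-C5 is 2.08 Å in the transition structure and 1.96 Å in the product form. C5-C2 passes from 1.39 Å in the reactant form to 1.40 Å at the saddle point and to 1.51 Å in the product form. Co3-C4 is 1.84 Å in the reactant form, 1.79 Å at the saddle point and 1.78 Å in the product form. The angle C5-Co3-H3 is 90° at the saddle. The calculation did not choose which carbon ends on cobalt; the drawing set it.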